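The groups at the reacting atoms can be read directly from the drawing, `COC(=O)[N:9]=[N+:8]=[N-:5].C[C:6]#[C:7]C(F)F>>COC(=O)[n:9]1[n:8][n:5][c:6](C)[c:7]1C(F)F`. N9 of the azide carries the ester group, and the terminal nitrogen N5 carries no substituent. Across the triple bond, C6 carries a methyl group and C7 a difluoromethyl group. The new bonds are N9-C7 and N5-C6. The product holds a five-membered ring. The step drawn here, read from left to right, is a 1,3-dipolar cycloaddition of an azide to an alkyne.

From the structures the forecaster expected the ester group to withdraw density from the azide and, mistakenly, to make N5 the more nucleophilic end and N9 the more electrophilic one; in an azide the substituted nitrogen, here N9, is the nucleophilic end and the terminal nitrogen the electrophilic one. The forecaster likewise took the difluoromethyl group to leave C6 the richer alkyne carbon and C7 the poorer, which is probably the wrong way round. The forecaster mistakenly judged the pairing of N5 with C6 and N9 with C7 to be charge-matched, though on those premises it joins rich with rich and poor with poor, and so expected that mismatch would not raise the barrier. Two electron-poor partners should not have an especially small frontier orbital gap. The azide should also distort toward the bent transition geometry more easily than an alkyl azide would. The forecaster reasoned that the overall change would trade two pi bonds for two new sigma bonds in a stabilised ring. The loss of the azide's cumulated bonding and of some carbonyl conjugation should offset this in part. The forecaster expected a net release of energy.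

How high the saddle point stands depends on a convention. Unless the sentence names something else, read every energy as electronic energy at ωB97M-V/def2-TZVP on geometries from B3LYP-D3(BJ)/def2-SVP in the gas phase and every barrier as measured from the complex of the two partners. On that convention the calculation arrives at a barrier that comes to 25.4 kcal/mol above the complex of the two partners, in electronic energy at ωB97M-V/def2-TZVP//B3LYP-D3(BJ)/def2-SVP in the gas phase. The blind forecast of 24.5 kcal/mol for the barrier in electronic energy above the complex of the two partners at ωB97M-V/def2-TZVP//B3LYP-D3(BJ)/def2-SVP in the gas phase lies 0.9 kcal/mol under the calculated value and counts as a hit.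

The kinds of energy can now be taken in turn. The first correction gives a barrier that comes to 25.4 kcal/mol above the complex of the two partners, in electronic energy with zero-point energy at ωB97M-V/def2-TZVP//B3LYP-D3(BJ)/def2-SVP in the gas phase. The next term leaves a barrier that comes to 24.5 kcal/mol above the complex of the two partners, in enthalpy at ωB97M-V/def2-TZVP//B3LYP-D3(BJ)/def2-SVP in the gas phase. The step then shows a barrier that comes to 27.3 kcal/mol above the complex of the two partners, in free energy (harmonic, 1 atm) at ωB97M-V/def2-TZVP//B3LYP-D3(BJ)/def2-SVP in the gas phase. The treatment of low modes after Grimme lets the entropy of each vibration lie between that of a harmonic oscillator and that of a free rotor, closer to the rotor the softer the vibration, while zero-point energy and enthalpy stay harmonic. With that treatment the step has a barrier that comes to 26.6 kcal/mol above the complex of the two partners, in free energy (low modes after Grimme, 1 atm) at ωB97M-V/def2-TZVP//B3LYP-D3(BJ)/def2-SVP in the gas phase. The standard state is the last setting to change. The harmonic treatment there yields a barrier that comes to 27.3 kcal/mol above the complex of the two partners, in free energy (harmonic, 1 M) at ωB97M-V/def2-TZVP//B3LYP-D3(BJ)/def2-SVP in the gas phase. The low-mode treatment there yields a barrier that comes to 26.6 kcal/mol above the complex of the two partners, in free energy (low modes after Grimme, 1 M) at ωB97M-V/def2-TZVP//B3LYP-D3(BJ)/def2-SVP in the gas phase.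

Now the level of theory. Level after level on the same structures (the saddle point and the minima on both sides, from B3LYP-D3(BJ)/def2-SVP), the barrier in electronic energy above the complex of the two partners in the gas phase reads 21.5 kcal/mol at B3LYP-D3(BJ)/def2-SVP, 21.6 kcal/mol at B3LYP/6-31G(d), 27.9 kcal/mol at M06-2X/def2-TZVP, 20.9 kcal/mol at PBE0-D3(BJ)/def2-SVP and 25.4 kcal/mol at ωB97M-V/def2-TZVP. Taken one at a time, going from B3LYP-D3(BJ)/def2-SVP to B3LYP/6-31G(d)//B3LYP-D3(BJ)/def2-SVP, in electronic energy in the gas phase, moves the barrier, counted from the complex of the two partners, by 0.1 kcal/mol: the two values count as about the same. In the same comparison, going from B3LYP-D3(BJ)/def2-SVP to PBE0-D3(BJ)/def2-SVP//B3LYP-D3(BJ)/def2-SVP, in electronic energy in the gas phase, moves the barrier, counted from the complex of the two partners, by 0.6 kcal/mol: the two values count as about the same. Finally, going from B3LYP-D3(BJ)/def2-SVP to M06-2X/def2-TZVP//B3LYP-D3(BJ)/def2-SVP, in electronic energy in the gas phase, raises the barrier, counted from the complex of the two partners, by 6.4 kcal/mol.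

What remains is where the step leads. The step has a reaction energy that comes to -57.3 kcal/mol between the minima at the two ends of the path, in electronic energy at B3LYP-D3(BJ)/def2-SVP in the gas phase. The step also has a reaction energy that comes to -58.5 kcal/mol between the minima at the two ends of the path, in electronic energy at ωB97M-V/def2-TZVP//B3LYP-D3(BJ)/def2-SVP in the gas phase. The blind forecast of -61.0 kcal/mol for the reaction energy in electronic energy between the minima at the two ends of the path at ωB97M-V/def2-TZVP//B3LYP-D3(BJ)/def2-SVP in the gas phase lies 2.5 kcal/mol under the calculated value.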